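Reading `COc1cccc(/[CH:3]=[S+:4]/[O-:5])c1.FC(F)(F)[C:1]#[CH:7]>>COc1cccc([C@H:3]2[S:4][O:5][CH:7]=[C:1]2C(F)(F)F)c1` from left to right, we have two bonds to make, C3-C1 and O5-C7. Nothing in the drawing comes apart. C3-S4 drops to a single bond, and the triple bond C1-C7 becomes a double bond. The new ring holds C3, S4, O5, C7 and C1, five atoms in all, and the trifluoromethyl group stays on C1 throughout.

Now let us change one thing. The partner in that drawing carries a 3-methoxyphenyl group, `COc1cccc(/[CH:3]=[S+:4]/[O-:5])c1`, and we set beside it the isopropyl member, `CC(C)/[CH:3]=[S+:4]/[O-:5]`. The other partner, `[CH:7]#[C:1]C(F)(F)F`, stays as it is. The varied group sits directly on C3, and C3 is an atom at which a new bond forms, C3-C1.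

We put three questions on the board. What does the swap do to the barrier? With the group on C3, does C3-C1 keep pace with O5-C7 in each member, or does one of the two run on? And where does each reaction end?

Let us settle what we count: what follows is electronic energy at ωB97M-V/def2-TZVP on geometries from B3LYP-D3(BJ)/def2-SVP in the gas phase wherever nothing else is named, with each barrier counted from the separated molecules. Swapping the group on C3 in the calculation, we find that from the isopropyl member to the 3-methoxyphenyl member the barrier in electronic energy above the separated molecules at ωB97M-V/def2-TZVP//B3LYP-D3(BJ)/def2-SVP in the gas phase goes down by 1.4 kcal/mol, from 16.2 kcal/mol to 14.8 kcal/mol.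

Next we look at the saddle point of each member and take the bonds one at a time. A word on terms: by bond order is meant the Wiberg bond order in the IAO basis, by charge the IAO charge, at B3LYP-D3(BJ)/def2-SVP. C3-C1 is the bond at the carbon that carries the varied group. We ask how far it has come against O5-C7. Beginning with the 3-methoxyphenyl member, O5-C7 and C3-C1 are about equally far along at the transition state of the 3-methoxyphenyl member. Turning to the isopropyl member, O5-C7 and C3-C1 are about equally far along at the transition state of the isopropyl member. As for the place of the saddle point on the path, the transition state is early in both members. Now we line the two saddle points up, atom by atom: the two members are about the same in the share of its change in bond order that C3-C1 has made, the share of its change in bond order that O5-C7 has made, the charge on C3, the charge on O5, the charge on C1 and the charge on C7, all at the transition state.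

That leaves the end of the road, the ring `COc1cccc([C@H]2SOC=C2C(F)(F)F)c1` and its counterpart `CC(C)[C@H]1SOC=C1C(F)(F)F`. Between these two, the reaction energy in electronic energy between the separate, relaxed molecules of the two sides at ωB97M-V/def2-TZVP//B3LYP-D3(BJ)/def2-SVP in the gas phase for the isopropyl member, -61.2 kcal/mol, is lower than that for the 3-methoxyphenyl member, -58.9 kcal/mol.

One line remains for the board, the pair of barriers from the method behind the geometries: the barrier in electronic energy above the separated molecules at B3LYP-D3(BJ)/def2-SVP in the gas phase for the isopropyl member, 5.0 kcal/mol, and that for the 3-methoxyphenyl member, 4.7 kcal/mol, are about the same.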